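Start with what you can read off the board. Here are `c1ccc([C:8]#[N+:5][S-:9])cc1` and `C/[CH:3]=[CH:4]\CC#N`. In the first molecule you see the phenyl group on C8, N5 next to C8, and S9 as the terminal atom of the chain. In the second molecule C3 and C4 share the double bond. C3 carries a methyl group and C4 carries a cyanomethyl group, with the cyano group one carbon away from C4.

What can these two molecules do? You can join them in two ways, and each way links the two ends of the chain to C3 and C4. Path 1 is drawn as `c1ccc([C:8]#[N+:5][S-:9])cc1.C/[CH:3]=[CH:4]\CC#N>>C[C@@H:3]1[C:8](c2ccccc2)=[N:5][S:9][C@@H:4]1CC#N`. Here C8-C3 forms and S9-C4 forms. Path 2 is drawn as `c1ccc([C:8]#[N+:5][S-:9])cc1.C/[CH:3]=[CH:4]\CC#N>>C[C@@H:3]1[S:9][N:5]=[C:8](c2ccccc2)[C@@H:4]1CC#N`. Here C8-C4 forms and S9-C3 forms. In both paths C3-C4 drops to a single bond and C8-N5 drops from a triple to a double bond. Each product ring has five atoms. In `C[C@@H]1C(c2ccccc2)=NS[C@@H]1CC#N` the carbon with the methyl group is bonded to the carbon with the phenyl group, and the carbon with the cyanomethyl group is bonded to sulfur. In `C[C@@H]1SN=C(c2ccccc2)[C@@H]1CC#N` those partners are swapped.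

Which path should have the lower barrier? A blind forecaster reasoned that the cyanomethyl group would sit more easily beside the sulfur end, since sulfur would bond at longer range than the carbon end with its phenyl group. It reasoned that the cyanomethyl group would leave C4 slightly poorer in electrons and that the electron-rich sulfur end would attack there, but the premise about C4 is probably mistaken, since such a group tends to leave the far carbon, C3, the poorer one. Both arguments would put S9 on C4 and C8 on C3. The forecaster expected that path 1 would have the lower barrier.

Unless the sentence names something else, read every energy as electronic energy at ωB97M-V/def2-TZVP on geometries from B3LYP-D3(BJ)/def2-SVP in the gas phase and every barrier as measured from the separated molecules. The blind forecast that path 1 would have the lower barrier does not hold: the barrier in electronic energy above the separated molecules at ωB97M-V/def2-TZVP//B3LYP-D3(BJ)/def2-SVP in the gas phase on path 1, 9.7 kcal/mol, and that on path 2, 9.1 kcal/mol, are about the same.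

How far apart do the two barriers come out in the calculation? The barrier in electronic energy above the separated molecules at ωB97M-V/def2-TZVP//B3LYP-D3(BJ)/def2-SVP in the gas phase of path 2 and that of path 1 lie 0.6 kcal/mol apart, which counts as about the same. Path 2 and path 1 lie too close to name a winner.

What do the two transition states look like, then? By bond order is meant the Wiberg bond order in the IAO basis, at B3LYP-D3(BJ)/def2-SVP. Take path 1: C8-C3 has covered 30% of the way to its product bond order at the transition state of path 1, and S9-C4 has covered 28% of the way to its product bond order. Now path 2: C8-C4 has covered 30% of the way to its product bond order at the transition state of path 2, and S9-C3 has covered 30% of the way to its product bond order. At the transition state of path 2, C8-C4 and S9-C3 are about equally far along.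

Where on the way do these saddle points sit? The transition state is early in both paths. Set the two side by side, and you find that the two paths are about the same in the mean share of their change in bond order that the two forming bonds have made and the synchronicity, all at the transition state.

And the two products? The reaction energy in electronic energy between the separate, relaxed molecules of the two sides at ωB97M-V/def2-TZVP//B3LYP-D3(BJ)/def2-SVP in the gas phase on path 1, -51.7 kcal/mol, and that on path 2, -51.7 kcal/mol, are about the same.

And the barriers on the geometry's own level? The barrier in electronic energy above the separated molecules at B3LYP-D3(BJ)/def2-SVP in the gas phase on path 1, 5.3 kcal/mol, and that on path 2, 4.6 kcal/mol, are about the same.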